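`C[C:5](=[O:1])[O:6][C@H:3](c1ccccc1F)[CH3:9]`

An ortho-fluorophenyl ring and the ester oxygen O6 sit on one carbon, C3, which also bears a hydrogen and the methyl carbon C9. The whole step is drawn as `C[C:5](=[O:1])[O:6][C@H:3](c1ccccc1F)[CH3:9]>>C[C:5]([OH:1])=[O:6].Fc1ccccc1[CH:3]=[CH2:9]`. The step drawn here, read from left to right, is an ester pyrolysis (syn elimination of an acid from a carboxylic or carbonic ester).

Which molecules stand on each side? The reactant, `CC(=O)O[C@@H](C)c1ccccc1F`, is an acetate ester of a benzylic alcohol. The product side holds two separate molecules: acetic acid, `CC(=O)O`, and ortho-fluorostyrene, `C=Cc1ccccc1F`.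

Which bonds are new, and which are gone? H9-O1 is new on the product side: the hydrogen H9 passes from the methyl carbon C9 to the carbonyl oxygen O1. H9-C9 is gone. C3-O6 is gone too, and the benzylic carbon parts from the ester oxygen.

What becomes of the bonds that remain between these atoms? C9-C3 rises to a double bond, the vinyl group of the styrene. O6-C5 rises to a double bond, making O6 the carbonyl oxygen of the acid. C5-O1 drops to a single bond, making O1 its hydroxyl oxygen.

What else sits at the reacting atoms? C9 carries two further hydrogens beside H9, and C5 carries a methyl group. The fluorine stands on the ring carbon next to the one bonded to C3. C3 is drawn as a stereocentre in the reactant and as an alkene carbon in the styrene.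

The energies are electronic, in the gas phase; both levels are run on one set of geometries, from B3LYP-D3(BJ)/def2-SVP; a reaction energy is the difference between the separate, relaxed molecules of the two sides. At B3LYP-D3(BJ)/def2-SVP this step's reaction energy is 19.5 kcal/mol; at B3LYP-D3(BJ)/def2-TZVP it is 14.4 kcal/mol, a shift of -5.1 kcal/mol. For this class (220 counted steps), the same change of level shifts the reaction energy by -5.3 kcal/mol in the median, by -6.3 kcal/mol to -4.7 kcal/mol in eight of ten; among those counted, this step lies inside that span. Given a further step of the class, take 5.3 kcal/mol off its reaction energy at B3LYP-D3(BJ)/def2-SVP to estimate the one at B3LYP-D3(BJ)/def2-TZVP, allowing 1.0 kcal/mol, that span's farthest reach from its median; the margin tells how well the one level can stand in for the other in this class, not how accurate either is. Applied to this step, the rule turns 19.5 kcal/mol into 14.2 kcal/mol (less 5.3 kcal/mol); the calculation at B3LYP-D3(BJ)/def2-TZVP has 14.4 kcal/mol, 0.2 kcal/mol away, inside the margin.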